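A: Start with the drawing: `C[C:1](=O)[O:9]/[C:4](C)=[C:8](/CC#N)[C:5](C(F)(F)F)=[O:3]>>C[C:1](=O)[O:3]/[C:5](C(F)(F)F)=[C:8](/CC#N)[C:4](C)=[O:9]`. On the left, C1 carries a methyl group and a carbonyl oxygen and is bound to O9, so an acetyl group sits on that oxygen. O9 stands on C4, which also bears a methyl group and is double-bonded to C8. C8 bears a cyanomethyl group and is joined to C5. C5 carries a trifluoromethyl group and the carbonyl oxygen O3.

B: Now the right side.

A: The acetyl group stands on O3. C5 keeps its trifluoromethyl group and is double-bonded to C8. C4 keeps its methyl group and is a carbonyl carbon with O9. The cyanomethyl group stays on C8.

B: Name the bonds that change.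

A: O3-C1 forms and O9-C1 breaks. C5-C8 rises to a double bond, and so does C4-O9. O3-C5 drops to a single bond, and so does C8-C4.

B: Then name what links the two oxygens.

A: The chain runs from O9 through C4, C8 and C5 to O3, and C1 is the atom that changes partner.

B: As drawn, from left to right, this step is a 1,5-shift of an acyl group between the two oxygens of an enol ester of a 1,3-dicarbonyl compound.

A: Let us follow C1 along the path. What follows is electronic energy at B3LYP-D3(BJ)/def2-SVP in the gas phase wherever nothing else is named, with each barrier counted from the minimum at the reactant end of the path. Charges are IAO charges and bond orders are Wiberg bond orders in the IAO basis. The path has a single stage. Look at C1 and its two oxygens, O3 and O9: at 3% of the stretch of the path in which the bonds change the electronic energy at B3LYP-D3(BJ)/def2-SVP in the gas phase is 1.9 kcal/mol above the minimum at the reactant end of the path, with O3-C1 at 2.34 Å (bond order 0.05), O9-C1 at 1.42 Å (0.88).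

B: Where does the transition state lie?

A: The transition state comes at 53% of the stretch of the path in which the bonds change.

B: How high does it stand?

A: The climb comes out as an 11.9 kcal/mol barrier in electronic energy above the minimum at the reactant end of the path at B3LYP-D3(BJ)/def2-SVP in the gas phase. Beside it stands a 14.1 kcal/mol barrier in electronic energy above the minimum at the reactant end of the path at ωB97M-V/def2-TZVP//B3LYP-D3(BJ)/def2-SVP in the gas phase.

B: How far have O3-C1 and O9-C1 come there, counted in bond order?

A: The two forming and breaking bonds have made 51% of their change in bond order at the transition state, on average: by that measure (under 40% early, over 60% late) it is central; where it lies on the way, in per cent of the stretch, is another measure.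

B: And what do C1, O3 and O9 look like at that point?

A: At 53% of the stretch of the path in which the bonds change the electronic energy at B3LYP-D3(BJ)/def2-SVP in the gas phase is 11.9 kcal/mol above the minimum at the reactant end of the path, with O3-C1 at 1.77 Å (bond order 0.43), O9-C1 at 1.79 Å (0.42). The point at 53% of that stretch is not the path's end: its energy stands 10.9 kcal/mol above the minimum at the product end of the path. The calculation finds a 1.0 kcal/mol reaction energy in electronic energy between the minima at the two ends of the path at B3LYP-D3(BJ)/def2-SVP in the gas phase.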